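Read as drawn, the substrate `C/[CH:5]=[CH:6]/[CH2:4][O:9]/[CH:3]=[CH:7]/Oc1ccccc1` has a methyl group on C5 and a phenoxy group on C7. C5 and C6 share one double bond, and C3 and C7 share the other. C4 is a methylene carbon that links C6 to O9, and O9 is bonded to C3. The six atoms C7, C3, O9, C4, C6 and C5 thus form one open chain with a double bond at each end, so C5 and C7 are its two termini, each bearing its substituent.

The reaction as drawn is `C/[CH:5]=[CH:6]/[CH2:4][O:9]/[CH:3]=[CH:7]/Oc1ccccc1>>C[C@H:5]([CH:6]=[CH2:4])[C@H:7](Oc1ccccc1)[CH:3]=[O:9]`. C7-C5 forms and O9-C4 breaks. C3-O9 rises to a double bond and C4-C6 rises to a double bond; C7-C3 drops to a single bond and C6-C5 drops to a single bond. Both paths make and break the same bonds, and they go by two names, chair and boat, after the shape of the ring of six reacting atoms at the saddle point. The chair path ends in `[CH2:4]=[CH:6][C@@H:5](C)[C@@H:7]([CH:3]=[O:9])Oc1ccccc1` and the boat path in `[CH2:4]=[CH:6][C@@H:5](C)[C@H:7]([CH:3]=[O:9])Oc1ccccc1`; the two products differ in their configuration at C7.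

From the structures alone, the forecaster reasoned that a chair would keep the two partial pi systems staggered. It thought that a boat would force eclipsing and a flagpole-like contact between C6 and C3. The forecaster expected that the methyl group on C5 and the phenoxy group on C7 would come closer to the opposite half of the ring in the boat. It judged that both groups would sit pseudo-equatorial in the chair. It reasoned that nothing in this open chain would lock it into a boat. The forecaster expected that the chair path would have the lower barrier, and it guessed a figure for the gap.

What follows is electronic energy at ωB97M-V/def2-TZVP on geometries from B3LYP-D3(BJ)/def2-SVP in the gas phase, with each barrier counted from the reactant at its lowest located minimum, wherever nothing else is named. On the order of the two paths, the blind forecast that the chair path would have the lower barrier holds: the barrier in electronic energy above the reactant at its lowest located minimum at ωB97M-V/def2-TZVP//B3LYP-D3(BJ)/def2-SVP in the gas phase on the chair path, 28.7 kcal/mol, is lower than that on the boat path, 33.4 kcal/mol. For the size of the separation, the blind forecast of 6.0 kcal/mol for the gap by which the chair path would lie below the other, both barriers taken in electronic energy above the reactant at its lowest located minimum at ωB97M-V/def2-TZVP//B3LYP-D3(BJ)/def2-SVP in the gas phase, came out 1.3 kcal/mol too large, which counts as a hit.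

What remains is the geometry of each saddle point. On the progress of the changing bonds, by bond order is meant the Wiberg bond order in the IAO basis, at B3LYP-D3(BJ)/def2-SVP. Two distances describe each structure, C7-C5 for the new bond and O9-C4 for the bond that is lost. On the chair path the optimised structure has 2.37 Å for C7-C5 and 1.99 Å for O9-C4 at the chair transition state. Of these two bonds, O9-C4 is further along than C7-C5 at the chair transition state. The boat saddle point, reached from the same reactant, shows 2.50 Å for C7-C5 and 2.09 Å for O9-C4 at the boat transition state, and there too O9-C4 is further along than C7-C5 at the boat transition state.

How far along are the two saddle points on the whole? The mean share of their change in bond order that the two forming and breaking bonds have made at the boat transition state, 46%, and that at the chair transition state, 44%, are about the same, and the transition state is central in both paths. The balance between the two changing bonds is a separate question: the synchronicity at the boat transition state, 0.55, is smaller than that at the chair transition state, 0.66.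

In the calculation, the barrier in electronic energy above the reactant at its lowest located minimum at ωB97M-V/def2-TZVP//B3LYP-D3(BJ)/def2-SVP in the gas phase of the chair path lies 4.7 kcal/mol below that of the boat path. The chair path is favoured over the boat path, of the paths computed. A second pair of barriers comes from the method used for the geometries: the barrier in electronic energy above the reactant at its lowest located minimum at B3LYP-D3(BJ)/def2-SVP in the gas phase on the chair path, 22.5 kcal/mol, is lower than that on the boat path, 25.8 kcal/mol. The other end of each path is its product, and the reaction energy in electronic energy between the reactant and the product, each at its lowest located minimum at ωB97M-V/def2-TZVP//B3LYP-D3(BJ)/def2-SVP in the gas phase on the chair path, -17.9 kcal/mol, is higher than that on the boat path, -19.5 kcal/mol.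

Does the C7-C5 distance at the transition state go along with the barrier here?

In this pair the lower barrier in electronic energy above the reactant at its lowest located minimum at ωB97M-V/def2-TZVP//B3LYP-D3(BJ)/def2-SVP in the gas phase goes with the shorter C7-C5 distance at the transition state.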